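Look at `C[C:8]#[N+:3][CH2-:2].FC(F)[C:7]1=[CH:1]CCCC1>>C[C:8]1=[N:3][CH2:2][C@:7]2(C(F)F)CCCC[C@H:1]12` and name the bonds that have to be made: C8-C1 and C2-C7. What has to break? No bond breaks outright in the drawing; C1-C7 drops to a single bond, and N3-C8 drops from a triple to a double bond. Read the product and you find a five-membered ring of C8, N3, C2, C7 and C1, fused to the six-membered carbocycle, with the methyl group on C8 and the difluoromethyl group on C7.

As drawn, from left to right, this step is a 1,3-dipolar cycloaddition of a nitrile ylide to an alkene.

Where does the saddle point come from? Its geometry, and the minima on both sides, were optimised at B3LYP-D3(BJ)/def2-SVP; every other level you meet today is a single point on those geometries. So here are your open questions. How high is the barrier at the geometry's own level? How high is it at each of the others? And what reaction energy stands beside each barrier?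

What follows is electronic energy at B3LYP-D3(BJ)/def2-SVP in the gas phase, with each barrier counted from the separated molecules, wherever nothing else is named. The calculation gives a barrier of 4.9 kcal/mol above the separated molecules, in electronic energy at B3LYP-D3(BJ)/def2-SVP in the gas phase. For the step as a whole you have a reaction energy of -71.3 kcal/mol between the separate, relaxed molecules of the two sides, in electronic energy at B3LYP-D3(BJ)/def2-SVP in the gas phase.

Now change the basis set. What comes of the step there? You get a barrier of 3.6 kcal/mol above the separated molecules, in electronic energy at B3LYP-D3(BJ)/6-31G(d)//B3LYP-D3(BJ)/def2-SVP in the gas phase. Beside it stands a reaction energy of -74.2 kcal/mol between the separate, relaxed molecules of the two sides, in electronic energy at B3LYP-D3(BJ)/6-31G(d)//B3LYP-D3(BJ)/def2-SVP in the gas phase. Set against B3LYP-D3(BJ)/def2-SVP, B3LYP-D3(BJ)/6-31G(d)//B3LYP-D3(BJ)/def2-SVP lowers the barrier, counted from the separated molecules, by 1.3 kcal/mol; both barriers are in electronic energy in the gas phase.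

Stay with that basis set for the next level. What is the barrier there? On those geometries you get a barrier of 12.7 kcal/mol above the separated molecules, in electronic energy at B3LYP/6-31G(d)//B3LYP-D3(BJ)/def2-SVP in the gas phase. And the step as a whole? Here you have a reaction energy of -63.9 kcal/mol between the separate, relaxed molecules of the two sides, in electronic energy at B3LYP/6-31G(d)//B3LYP-D3(BJ)/def2-SVP in the gas phase. Set against B3LYP-D3(BJ)/def2-SVP, B3LYP/6-31G(d)//B3LYP-D3(BJ)/def2-SVP raises the barrier, counted from the separated molecules, by 7.8 kcal/mol; both barriers are in electronic energy in the gas phase.

One level remains. How high is the barrier now? You find a barrier of 8.5 kcal/mol above the separated molecules, in electronic energy at ωB97X-D/6-311+G(d,p)//B3LYP-D3(BJ)/def2-SVP in the gas phase. Its partner for the whole step is a reaction energy of -77.1 kcal/mol between the separate, relaxed molecules of the two sides, in electronic energy at ωB97X-D/6-311+G(d,p)//B3LYP-D3(BJ)/def2-SVP in the gas phase. Set against B3LYP-D3(BJ)/def2-SVP, ωB97X-D/6-311+G(d,p)//B3LYP-D3(BJ)/def2-SVP raises the barrier, counted from the separated molecules, by 3.6 kcal/mol; both barriers are in electronic energy in the gas phase.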